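Student: How far along its path does the saddle point of this step lie, and does the step go with others of its class?

Tutor: Let us start from the drawn step, `O=[C:9]=[CH:8]Br.FC(F)C[CH:5]=[O:3]>>O=[C:9]1[C@H:8](Br)[C@H:5](CC(F)F)[O:3]1`, and look at what sits on each reacting atom. The ketene `O=[C:9]=[CH:8]Br` offers two of them. C8 carries a bromine and a hydrogen, and its double bond runs to C9. C9 carries nothing beyond that double bond and a second double bond, to its own oxygen. The aldehyde `FC(F)C[CH:5]=[O:3]` offers the other two. O3 is the carbonyl oxygen and bears no further group. C5 carries a hydrogen and a chain. Next to C5 in that chain stands a methylene group, and beyond the methylene stands a carbon with two fluorines and one hydrogen. So the fluorines sit on the second carbon out from C5, while the bromine sits directly on C8.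

The step drawn here, read from left to right, is a [2+2] cycloaddition of a ketene with a carbonyl compound to a beta-lactone.

Now let us walk through what has to change on the way to `O=[C:9]1[C@H:8](Br)[C@H:5](CC(F)F)[O:3]1`. Two bonds form, both between the partners. C8-C5 joins the ketene carbon that bears the bromine to the aldehyde carbon. C9-O3 joins the central carbon of the ketene to the aldehyde oxygen. C8-C9 drops to a single bond, and C5-O3 drops to a single bond. The oxygen on C9 stays double-bonded to it and becomes the carbonyl group of the product. No atom leaves either partner.

The drawn product holds a four-membered ring with one oxygen in it. Going round that ring, O3 is bound to C9, C9 to C8, C8 to C5, and C5 back to O3. C8 still bears its bromine and its hydrogen, and C5 still bears its hydrogen and its chain. The bromine and the fluorinated chain therefore stand on neighbouring ring carbons.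

The calculation followed the path from the saddle point down to both ends. The question to put to that path is how far C8-C5 and C9-O3 have come at the saddle point, and where this step then stands among its like.

Counted from the complex of the two partners, the energies are electronic, at B3LYP-D3(BJ)/def2-SVP in the gas phase; how far a bond has come is measured by the share made of its change in Wiberg bond order from end to end of the path. 20.0 kcal/mol is the barrier, -30.8 kcal/mol the reaction energy. The saddle point in numbers: C8-C5 2.29 Å (bond order 0.28) and C9-O3 1.82 Å (bond order 0.40). At the saddle point the two forming bonds have come 33% of their way on the mean; its class, 342 steps computed alike, has a median of 34%, with eight of ten from 29% to 41%: this step lies inside that span. Of these steps the half with a reaction energy of -30.7 kcal/mol or under has its saddle points at a median of 32%, the other half at 36%: in this class the two halves do not part clearly; this step is of the more downhill half. Beside two other classes computed alike, from the most downhill on, each with its median reaction energy and the median of how far the bonds have come at its saddle points: 158 steps of the kind a 1,3-dipolar cycloaddition of an azimine to an alkyne: -51.5 kcal/mol, 30%; this step's own class, 342 steps: -30.7 kcal/mol, 34%; 34 steps of the kind a Nazarov cyclisation: -2.8 kcal/mol, 45%.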